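Which bonds have to be made and broken in `C[C:2](=O)[O:5]/[CH:3]=[CH:8]\[CH:4]=[N:6]\C1CCCC1>>C[C:2](=O)[N:6](C1CCCC1)/[CH:4]=[CH:8]\[CH:3]=[O:5]`? The step drawn here, read from left to right, is a 1,5-shift of an acyl group from oxygen to nitrogen.

N6-C2 is the new bond, and O5-C2 is the bond that is lost. One bond forms and one breaks.

What does the reactant hold at these atoms? C2 is the carbon of an acetyl group: it bears a methyl group, a doubly bonded oxygen that carries no label, and O5. O5 is joined by single bonds to C2 and to C3. C3 and C8 share a carbon-carbon double bond, and each of them bears one hydrogen. As drawn, O5 on C3 and C4 on C8 stand cis across that double bond. C4 bears one hydrogen and is doubly bonded to N6, an imine nitrogen. N6 carries a cyclopentyl group, a saturated ring of five carbons, and no hydrogen. As drawn, that ring and C8 stand trans across the double bond to N6. Neither structure has a formal charge.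

How are the two reacting atoms linked in the reactant? The chain from C2 to N6 holds O5, C3, C8 and C4, in that order.

What becomes of the bonds along that chain? C3-O5 rises to a double bond. C8-C3 drops to a single bond. C4-C8 rises to a double bond. N6-C4 drops to a single bond.

What is new in the product? N6 is now an amide nitrogen, bearing the acetyl group, the cyclopentyl group and C4. O5 is now an aldehyde oxygen on C3, which still bears its hydrogen. N6 and C3 stand cis across the new double bond.

B3LYP-D3(BJ)/def2-SVP for energies, geometries and harmonic frequencies alike, an ideal gas at 298.15 K and 1 atm; in this class one molecule passes through the saddle point, and barriers count from the reactant at its lowest located minimum. Added here are the changes in zero-point energy and thermal enthalpy and the entropy term, which is minus the temperature times the change in entropy. A correction of +3.4 kcal/mol leads from 14.4 kcal/mol in electronic energy to 17.8 kcal/mol in free energy. By itself the entropy term is +4.2 kcal/mol: on one molecule's way to the saddle point, translation and nearly all rotation stay as they were. Over 96 counted reactions of the class: a median of +2.0 kcal/mol, +1.2 kcal/mol to +2.5 kcal/mol for four in five; here it lies over that range. What to try on a further reaction of the class: add 2.0 kcal/mol, allow a margin of 0.8 kcal/mol; at least four cases in five stayed inside that. 14.4 kcal/mol plus 2.0 kcal/mol makes 16.4 kcal/mol; computed: 17.8 kcal/mol; the gap, 1.4 kcal/mol, lies outside the margin.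

How often such an estimate holds was counted on some computed cases of the class; for further cases it may hold less often.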